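Which bonds does this step make and lose between its labelled atoms, and where does it stand in its class? In `Br[C:8](=[CH2:6])[CH:7]=[O:1].CCO[CH:9]=[CH2:2]>>CCO[C@@H:9]1[O:1][CH:7]=[C:8](Br)[CH2:6][CH2:2]1`, a bromine atom sits on C8 and a hydrogen on C7, next to O1, while C6 and C2 are methylene ends and C9 carries the ethoxy group and one hydrogen. The step drawn here, read from left to right, is a hetero-Diels-Alder reaction of a heterodiene with an alkene. On the left stand two molecules. `[CH2:6]=[C:8](Br)[CH:7]=[O:1]` is an aldehyde: its carbonyl group C7-O1 is joined through C8 to the methylene end C6, and C6, C8, C7 and O1 make an unbroken chain of four atoms with a double bond at each end. `[CH2:2]=[CH:9]OCC` is ethyl vinyl ether, whose double bond C2-C9 joins a methylene end to the carbon bearing the ether oxygen. On the right stands one molecule, `CCO[C@H:9]1[CH2:2][CH2:6][C:8](Br)=[CH:7][O:1]1`, a six-membered ring of five carbons and one oxygen. Two bonds are new there: C6-C2 and O1-C9. C6-C8, C7-O1 and C2-C9 each drop to a single bond, and C8-C7 rises to a double bond. O1 now links C7 to C9, and C9, drawn with one configuration, bears two oxygens: O1 and the ethoxy oxygen. Each reaction energy is taken between the separate, relaxed molecules of the two sides; the energies are electronic, in the gas phase; one set of geometries, optimised at B3LYP-D3(BJ)/def2-SVP, serves both levels. This step's reaction energy reads -36.2 kcal/mol at B3LYP-D3(BJ)/def2-SVP and -28.3 kcal/mol at B3LYP-D3(BJ)/def2-TZVP; that is a shift of +7.9 kcal/mol. In this class, with 174 steps counted, shifts run from +6.6 kcal/mol to +7.9 kcal/mol in eight cases of ten, with a median of +7.1 kcal/mol; among those counted, this step lies at the upper end of that span. As to a further step of the class, its reaction energy at B3LYP-D3(BJ)/def2-SVP plus 7.1 kcal/mol stands for the one at B3LYP-D3(BJ)/def2-TZVP, usually to within 0.8 kcal/mol, as far as that span reaches from the median; it is the shift's spread that the margin measures: how near either level comes to the true value is another matter. On this step: -36.2 kcal/mol plus 7.1 kcal/mol gives -29.1 kcal/mol, where B3LYP-D3(BJ)/def2-TZVP gives -28.3 kcal/mol, 0.8 kcal/mol away, inside the margin.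

How often such an estimate holds was counted on some computed cases of the class; for further cases it may hold less often.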